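`C=C[O-:9].C[N:2](C)/[CH:3]=[CH:1]/[CH:6]=O`

C3 carries the dimethylamino group through N2, and a double bond joins it to C1. C1 is bonded to C6, the carbon of the formyl group. The attacking atom O9 holds the negative charge of `C=C[O-]` and sits on a vinyl group. The other partner is `CN(C)/C=C/C=O`.

What do these two do with each other? As drawn, the reaction reads `C=C[O-:9].C[N:2](C)/[CH:3]=[CH:1]/[CH:6]=O>>C=C[O:9][C@@H:3]([N:2](C)C)/[CH:1]=[CH:6]/[O-]`. O9-C3 forms. C3-C1 drops to a single bond, C1-C6 rises to a double bond, and the bond from C6 to its oxygen drops to a single bond. The negative charge now stands on the oxygen attached to C6, and C3 carries N2, O9, C1 and one hydrogen.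

As drawn, from left to right, this step is a conjugate addition to an unsaturated carbonyl compound.

How hard should this be, judging from the structures alone? One would expect the amino group on C3 to deactivate that carbon toward a nucleophile. The forecaster reasoned that an enolate oxygen would be a weak nucleophile in a polar solvent. It reasoned that the product would again spread its charge over an enolate, with little gained. The new carbon-oxygen bond should roughly compensate the lost conjugation. The forecaster concluded that the barrier would be of some height, and that the reaction energy would be slightly positive.

How high is the saddle point, then? Barriers are counted from the separated molecules; unless something else is named they are given in electronic energy, in a conductor-like polarizable continuum model of dimethyl sulfoxide, at ωB97M-V/def2-TZVP//B3LYP-D3(BJ)/ma-def2-SVP (with p functions on hydrogen); the geometries were optimised in that medium too. The calculation gives a 10.9 kcal/mol barrier in electronic energy above the separated molecules at ωB97M-V/def2-TZVP//B3LYP-D3(BJ)/ma-def2-SVP (with p functions on hydrogen) in a conductor-like polarizable continuum model of dimethyl sulfoxide. The blind forecast of 18.0 kcal/mol for the barrier in electronic energy above the separated molecules at ωB97M-V/def2-TZVP//B3LYP-D3(BJ)/ma-def2-SVP (with p functions on hydrogen) in a conductor-like polarizable continuum model of dimethyl sulfoxide was 7.1 kcal/mol too high.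

Does that figure stay put once vibrations enter? With zero-point energy, the step shows a 12.2 kcal/mol barrier in electronic energy with zero-point energy above the separated molecules at ωB97M-V/def2-TZVP//B3LYP-D3(BJ)/ma-def2-SVP (with p functions on hydrogen) in a conductor-like polarizable continuum model of dimethyl sulfoxide. The enthalpy brings an 11.6 kcal/mol barrier in enthalpy above the separated molecules at ωB97M-V/def2-TZVP//B3LYP-D3(BJ)/ma-def2-SVP (with p functions on hydrogen) in a conductor-like polarizable continuum model of dimethyl sulfoxide. The harmonic free energy brings a 24.2 kcal/mol barrier in free energy (harmonic, 1 atm) above the separated molecules at ωB97M-V/def2-TZVP//B3LYP-D3(BJ)/ma-def2-SVP (with p functions on hydrogen) in a conductor-like polarizable continuum model of dimethyl sulfoxide. Grimme's treatment of the low modes yields a 24.6 kcal/mol barrier in free energy (low modes after Grimme, 1 atm) above the separated molecules at ωB97M-V/def2-TZVP//B3LYP-D3(BJ)/ma-def2-SVP (with p functions on hydrogen) in a conductor-like polarizable continuum model of dimethyl sulfoxide.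

One choice remains within the free energy. The standard state of a free energy is the agreed concentration or pressure to which the free energy of each dissolved species refers. On the molar standard state, the harmonic treatment yields a 22.3 kcal/mol barrier in free energy (harmonic, 1 M) above the separated molecules at ωB97M-V/def2-TZVP//B3LYP-D3(BJ)/ma-def2-SVP (with p functions on hydrogen) in a conductor-like polarizable continuum model of dimethyl sulfoxide. Grimme's treatment on that state yields a 22.8 kcal/mol barrier in free energy (low modes after Grimme, 1 M) above the separated molecules at ωB97M-V/def2-TZVP//B3LYP-D3(BJ)/ma-def2-SVP (with p functions on hydrogen) in a conductor-like polarizable continuum model of dimethyl sulfoxide.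

From where is the climb counted? The two partners also meet in a complex at the reactant end of the path, and that minimum is a second zero. For the bare electronic energy, this zero brings a 14.1 kcal/mol barrier in electronic energy above the complex of the two partners at ωB97M-V/def2-TZVP//B3LYP-D3(BJ)/ma-def2-SVP (with p functions on hydrogen) in a conductor-like polarizable continuum model of dimethyl sulfoxide. For the free energy, it brings a 17.0 kcal/mol barrier in free energy (low modes after Grimme, 1 M) above the complex of the two partners at ωB97M-V/def2-TZVP//B3LYP-D3(BJ)/ma-def2-SVP (with p functions on hydrogen) in a conductor-like polarizable continuum model of dimethyl sulfoxide.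

Where does the step lead? It ends in `C=CO[C@H](/C=C/[O-])N(C)C`.

The step has a reaction energy of 9.8 kcal/mol in electronic energy between the minima at the two ends of the path at ωB97M-V/def2-TZVP//B3LYP-D3(BJ)/ma-def2-SVP (with p functions on hydrogen) in a conductor-like polarizable continuum model of dimethyl sulfoxide.

The path shows a reaction energy of 15.2 kcal/mol in electronic energy between the minima at the two ends of the path at B3LYP-D3(BJ)/ma-def2-SVP (with p functions on hydrogen) in a conductor-like polarizable continuum model of dimethyl sulfoxide.

The step has a reaction energy of 6.1 kcal/mol in electronic energy between the separate, relaxed molecules of the two sides at ωB97M-V/def2-TZVP//B3LYP-D3(BJ)/ma-def2-SVP (with p functions on hydrogen) in a conductor-like polarizable continuum model of dimethyl sulfoxide.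

The blind forecast of 4.0 kcal/mol for the reaction energy in electronic energy between the separate, relaxed molecules of the two sides at ωB97M-V/def2-TZVP//B3LYP-D3(BJ)/ma-def2-SVP (with p functions on hydrogen) in a conductor-like polarizable continuum model of dimethyl sulfoxide was 2.1 kcal/mol too low.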